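Before any number is trusted, it pays to see what the drawn structures alone say. The first partner, `C/[N+:2]([CH2-:9])=[CH:8]\C#N`, has a positively charged nitrogen N2 that carries a methyl group. On one side of N2 stands the methylene carbon C9 with its formal negative charge. On the other side stands C8, drawn with a double bond to N2 and bearing a cyano group. The second partner, `C/[CH:3]=[CH:7]/C=O`, is an alkene. C3 carries a methyl group and C7 carries the aldehyde group. The product `C[N:2]1[CH2:9][C@H:7](C=O)[C@@H:3](C)[C@@H:8]1C#N` is a five-membered ring with one nitrogen in it. To reach it, C8-C3 forms and C9-C7 forms, and C3-C7 and N2-C8 each drop to a single bond. The cyano carbon is thus joined to the methyl-bearing end of the alkene, and the methylene carbon to the aldehyde-bearing end. The calculation takes the endo arrangement with the enal s-cis.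

What has to be known? Where on the path does the transition state lie? How high is it? Do the two new bonds change as one, or in some sequence? And how does the ring look near the product end?

Two conventions must be fixed before any figure means anything. On energies: unless something else is named, an energy here is an electronic energy at B3LYP-D3(BJ)/def2-SVP in the gas phase, and a barrier is counted from the complex of the two partners. On bonding: the bond orders are of Wiberg's kind, in the IAO basis.

The place to look at now is the top of the energy profile, and the things to read there are the two carbon-carbon distances across the gap between the partners, each with its bond order. The calculation finds that at 29% of the stretch of the path in which the bonds change the electronic energy at B3LYP-D3(BJ)/def2-SVP in the gas phase is 2.2 kcal/mol above the complex of the two partners, with C8-C3 at 2.25 Å (bond order 0.33), C9-C7 at 2.58 Å (0.18). This is the saddle point itself: the transition state comes at 29% of the stretch of the path in which the bonds change. Taken as a verdict on position, judged by how far the bond changes have come, the transition state is early.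

How high is the top, then, and does the answer depend on one functional alone? The geometry's own level yields a barrier in electronic energy above the complex of the two partners at B3LYP-D3(BJ)/def2-SVP in the gas phase that comes to 2.2 kcal/mol. A single-point energy on the same geometry returns a barrier in electronic energy above the complex of the two partners at ωB97M-V/def2-TZVP//B3LYP-D3(BJ)/def2-SVP in the gas phase that comes to 2.4 kcal/mol.

A sceptic does not read a sequence off one point of a path, and asks for a measure that covers the whole stretch. Is there an intermediate anywhere between the two ends? In the computed profile the path has a single stage. Where does each new bond pass the middle of its own change? For the bond at the cyano-bearing carbon, C8-C3 reaches half of its change at 42% of the stretch of the path in which the bonds change. For the bond at the methylene carbon, C9-C7 reaches half of its change at 62% of that stretch. As for the sequence, along the path C8-C3 changes before C9-C7.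

What remains is the product end. There the same two distances are to be read again, with their bond orders, beside the energy counted from the same complex. Close to the end of the stretch, at 98% of the stretch of the path in which the bonds change the electronic energy at B3LYP-D3(BJ)/def2-SVP in the gas phase is 31.5 kcal/mol below the complex of the two partners, with C8-C3 at 1.59 Å (bond order 0.92), C9-C7 at 1.72 Å (0.85).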